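The bonds to make and break, read off `C=[CH:6][CH:2]=O.N/[CH:4]=[CH:1]\N>>C=[CH:6][C@@H:4](N)[C@@H:1](N)[CH:2]=O`: C1-C2 forms, C4-C6 forms, C2-C6 breaks. Its class: steps of two public data sets, computed anew, in which bonds between the same elements form, break and change their order in the same pattern.

Acrolein, `C=[CH:6][CH:2]=O`, has an aldehyde carbon, C2, carrying one hydrogen and the carbon-oxygen double bond. A single bond, C2-C6, joins it to C6, which carries one hydrogen and the double bond to a terminal methylene. The other molecule, `N/[CH:4]=[CH:1]\N`, is a two-carbon alkene: C1 and C4 each carry one hydrogen and one amino group, and the two amino groups are drawn cis. In this alkene, C1-C4 drops to a single bond.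

Note what gets cut here: the single bond between the aldehyde carbon and the vinyl carbon. The carbon-oxygen double bond and the double bond to the methylene are drawn unchanged on both sides. Each piece of acrolein goes to its own alkene carbon: C2 to C1, C6 to C4. At the saddle point the reacting atoms C1, C2, C6 and C4 form a ring of four atoms. Nothing leaves, every hydrogen stays on its carbon, each amino group stays on its carbon, and all species are neutral as drawn.

The product, `C=[CH:6][C@@H:4](N)[C@@H:1](N)[CH:2]=O`, is an open chain with C1-C2 and C4-C6 as its new bonds. C1 now bears its amino group, its hydrogen and the formyl group; C4 bears its amino group, its hydrogen and the vinyl group. Both are stereocentres, with the configuration as drawn.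

Counted from the separated molecules: electronic energies, gas phase, geometries from B3LYP-D3(BJ)/def2-SVP throughout. This step's barrier is 43.8 kcal/mol at M06-2X/def2-TZVP and 43.3 kcal/mol at ωB97M-V/def2-TZVP: it moves by -0.5 kcal/mol. Over 189 steps of the class, computed alike, that change has a median of +0.1 kcal/mol; its middle eight tenths run from -1.0 kcal/mol to +1.5 kcal/mol: this step lies inside that span. The class's median move, +0.1 kcal/mol, is small: what counts on a next step of this class computed alike is the allowance: the barrier at M06-2X/def2-TZVP with the median added came within 1.4 kcal/mol of the barrier at ωB97M-V/def2-TZVP in eight of ten or more of these steps. This step's own sum, 43.9 kcal/mol, misses its barrier at ωB97M-V/def2-TZVP by 0.6 kcal/mol: within the allowance; taken as it is, the barrier at M06-2X/def2-TZVP misses that at ωB97M-V/def2-TZVP by 0.5 kcal/mol; this step is itself among the 189 steps counted.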